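How far does the barrier of this step depend on the way it is calculated, and what should I allow for on a next step of its kind?

Start with what the drawing shows at the reacting atoms: `[N-:8]=[N+:6]=[O:5].CC(=O)N(C)C[C:2]#[CH:1]>>CC(=O)N(C)C[c:2]1[o:5][n:6][n:8][cH:1]1`. C1 is the end of the alkyne and carries one hydrogen, and C2, its partner in the triple bond, carries a methylene group. That methylene group leads to an amide nitrogen, which also holds a methyl group and an acetyl group. The other molecule is nitrous oxide, a chain of three atoms: N8 with a formal negative charge, N6 with a formal positive charge, and O5 at the other end, with double bonds drawn along the chain. O5 and N8 carry no substituents. The step drawn here, read from left to right, is a 1,3-dipolar cycloaddition of nitrous oxide to an alkyne. Two bonds form, O5-C2 and N8-C1. The product, `CC(=O)N(C)C[c:2]1[cH:1][n:8][n:6][o:5]1`, holds a new five-membered ring of C2, O5, N6, N8 and C1, with no formal charges left; C2 now bears O5 and the methylene group, and C1 bears N8 and its hydrogen.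

Geometries from B3LYP-D3(BJ)/def2-SVP; on them electronic energies in the gas phase, barriers from the separated molecules. 25.8 kcal/mol at B3LYP/def2-SVP, 21.8 kcal/mol at B3LYP-D3(BJ)/def2-SVP: this step's barrier moves by -4.0 kcal/mol between the two. In its class 119 steps are computed alike, median move -4.4 kcal/mol; eight of ten of those steps lie between -5.2 kcal/mol and -3.9 kcal/mol: this step lies inside that span. For a next step of this class computed alike, add the class's median to its barrier at B3LYP/def2-SVP and allow 0.8 kcal/mol either way for the barrier at B3LYP-D3(BJ)/def2-SVP: no fewer than eight of ten counted steps lay within the allowance. By themselves this step's two barriers differ by 4.0 kcal/mol; the sum with the median is 21.4 kcal/mol, 0.4 kcal/mol the distance left: within the allowance. The 119 steps counted include this step.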